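The structure under discussion is `[c:1]1(-[c:9]2[c:5](-[c:2]3[c:3]4[cH:11]cccc4cc[cH:4]3)[cH:7]nc[n:6]2)cc(OC)c(OC)c(OC)[cH:8]1`. Its walk begins at a benzene ring with three methoxy groups on adjacent atoms, the middle one opposite C1. From C1, past the ring hydrogen on C8, a single bond leads to C9 of a pyrimidine, a six-membered ring in which N6 is bonded to C9 and a second nitrogen is bonded to C7. The neighbouring atom C5 carries the naphthalene through C2, and the moving part is the bond C5-C2. No bond forms or breaks along the path, and its two ends are drawn alike. The step is a turn about the bond linking two aromatic rings, through the flat form. Next to the axis, C9 bears an aryl ring, C7 bears a hydrogen, C3 belongs to a fused ring and C4 bears a hydrogen. Both geometries and energies are those of a neural network potential, OrbMol v2.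

The forecaster judged the chosen passage the better of the two, pairing the large aryl ring on C9 with the small H4 and pairing H7 with the peri hydrogen H11, whereas the opposite pairing would have driven the aryl ring into H11 at far greater cost. Real trouble still remained in this passage, the forecaster reasoned, with H7 meeting H11 in a tight contact much as in the flat form of a simple naphthyl biaryl. The trimethoxyphenyl ring also had to crowd H4, and it was pictured turning almost perpendicular to the pyrimidine, presenting its face to H4 while the bonds at C5, C9 and C2 splayed outward and the rings buckled. That flexibility, in the forecaster's view, kept the barrier beneath what a rigid group such as tert-butyl would impose, though above what a methyl-like group would give. The nitrogen beside C7 earned no relief in this thinking, because C7 still bore a hydrogen. For the start, the forecaster pictured the rings well twisted yet short of perpendicular, as some conjugation and aryl stacking remained.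

The calculation can now be read against that forecast, beginning with the geometry. At the saddle point C9 faces C4 and C7 faces C3. The twist of one ring against the other reads 5° at the saddle, against about 75° before the turn and about 75° after the turn, and the guess of 72° for the twist at the start was about 3° too narrow. Where C9 passes C4, C1···H4 closes to 2.22 Å at the saddle point, and where C7 passes C3, the nearest approach is H7···H11 at 1.76 Å. The dihedral angle C9-C5-C2-C3 measures -172° at the saddle point. Before the turn the angle C9-C5-C2 is 124°, at the saddle point 125°, after the turn 124°. C1-C9 turns as well on the way.

The energies follow from the same path. Gas-phase electronic energy is meant, measured from the first minimum, unless noted. The calculation assigns a 21.1 kcal/mol barrier in electronic energy to this passage. The path started from one starting conformer. The guess for the barrier in electronic energy, 17.5 kcal/mol, came out 3.6 kcal/mol too low. The potential was trained to match ωB97M-V/def2-TZVPD. Adding thermal terms gives 22.3 kcal/mol as the free energy of activation at 298 K (low modes treated after Grimme). End minus start comes to 0.0 kcal/mol in electronic energy, and the two count as level, and in free energy at 298 K, the end minus the start is 0.2 kcal/mol. The passage with C9 facing C3 was not computed.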